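At the transition state of `C=C[C:2]([CH:6]=[CH2:3])=[O:7].C1C[CH:8]=[CH:9]1>>C=C[C:2]1=[CH:6][CH2:3][C@H:9]2CC[C@H:8]2[O:7]1` the reacting atoms form a ring of six, running O7, C2, C6, C3, C9, C8 and back to O7, and the shape is endo. Four of these atoms belong to the ketone `C=C[C:2](=[O:7])[CH:6]=[CH2:3]`. O7 is the carbonyl oxygen, C2 the carbonyl carbon, C6 the inner carbon of one vinyl group and C3 its methylene end. The second vinyl group also stands on C2, and none of its bonds changes. The remaining two atoms, C8 and C9, are the doubly bonded carbons of the four-membered ring in `C1=CCC1`; the two methylene carbons of that ring lie outside the reacting atoms.

Read from O7 to C3, the ketone offers a chain of four atoms with a double bond at each end, C2-O7 and C3-C6, and the single bond C6-C2 between them. The ends of this chain are O7 and C3, and the double bond of the other molecule is C9-C8, so a new link from each end to one alkene carbon closes a ring. The product names the pairs: in `C=C[C:2]1=[CH:6][CH2:3][C@H:9]2CC[C@H:8]2[O:7]1` C3 is joined to C9 and O7 to C8. Two bonds form: C3-C9 forms and O7-C8 forms. C2-O7 drops to a single bond, C3-C6 drops to a single bond and C9-C8 drops to a single bond. C6-C2 rises to a double bond, the one double bond in the new ring. In the product O7 has two single bonds, to C2 and C8, and C3 is a methylene carbon between C6 and C9. C8 and C9 each bear one hydrogen and are the two carbons shared by the new ring and the four-membered ring.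

Each number in a solvent rests on single points at the gas-phase geometries, in electronic energy at B3LYP-D3(BJ)/def2-SVP, and is set against the gas phase; the barrier is counted from the complex of the two partners; up to 0.5 kcal/mol counts as about the same. For this step the calculation gives a barrier of 16.6 kcal/mol in the gas phase. In the conductor-like model acetonitrile raises the barrier by 0.3 kcal/mol and toluene raises it by 0.2 kcal/mol: both count as about the same as in the gas phase. In SMD acetonitrile raises the barrier by 0.4 kcal/mol and toluene raises it by 0.3 kcal/mol: both count as about the same as in the gas phase. For each solvent the two continuum models, the conductor-like one and SMD, give barriers within 0.5 kcal/mol of each other. By charge is meant the IAO charge. The labelled atoms are, as drawn, the carbonyl oxygen O7, the carbonyl carbon C2, the vinyl carbons C6 and C3, and the ring carbons C8 and C9; at them C3-C9 and O7-C8 form, C6-C2 rises to a double bond, and C3-C6, C2-O7 and C9-C8 each drop to a single bond. Signs aside, the labelled atoms bear 0.13 e less charge at the transition state than at the reactant end of the path. Of every 100 steps computed alike whose labelled atoms bear over 0.10 e less charge, signs aside, at the transition state, acetonitrile in the conductor-like model lowers the barrier in 31, leaves it about the same in 37 and raises it in 32: this step is one of the 37 with about the same barrier; in SMD acetonitrile leaves this step's barrier about the same.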